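In `OC([C@@]1([C@H]([CH:7]N)O)N[C@@H](c2ccccc2)CC1)=O.N#C[CH:8]=[CH2:3]>>[CH2:3]([CH:8]C#N)[C@H:7]([C@H](O)[C@@]1(N[C@@H](c2ccccc2)CC1)C(O)=O)N`, C7 of the substrate carries an amino group and one hydrogen, and it is bonded to a carbon that bears a hydroxyl group. The next carbon along belongs to a five-membered ring with one nitrogen in it. That ring carbon also holds a carboxylic acid group, and a phenyl group sits on the other ring carbon next to the nitrogen. On the acrylonitrile, C8 bears the cyano group and C3 is the methylene end of the alkene, with only hydrogens on it. As drawn, C7 has three bonds in the substrate, and C8 has three bonds in the product. The change drawn is an addition of a carbon radical to an alkene that carries an acceptor group. One bond forms, C7-C3, and C3-C8 becomes a single bond.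

That leaves plain questions for the calculation. How close are C7 and C3 in the transition state, and how far has the alkene bond stretched there? What is the barrier, and where does the step finish?

The transition state has C7-C3 at 2.30 Å at the saddle, next to C3-C8 measuring 1.36 Å at the saddle. For comparison, the reactants show a C3-C8 distance of 1.33 Å at the reactant end of the path. The product shows C7-C3 measuring 1.53 Å at the product end, alongside C3-C8 measuring 1.49 Å at the path's end.

Now the energies. Here, the measure is gas-phase free energy (low modes treated after Grimme, at 298 K and 1 atm), from the partners' complex. Both geometries and energies are those of OrbMol v2 (a neural network potential). The addition of C7 to C3 has a barrier that comes to 5.7 kcal/mol. The step as a whole carries a reaction energy of -19.1 kcal/mol between the path's two minima. Only one starting conformer and arrangement of the partners was followed. The potential was trained to match ωB97M-V in def2-TZVPD.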